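Notes to self on the methoxy shift in `C[O:2][C:4](=[O:8])[CH:6]=[C:7](C)C`. Start with who sits where. C4 is the ester carbon: it carries the carbonyl oxygen O8, the methoxy oxygen O2 and the vinylic carbon C6. C6 bears one hydrogen and is double-bonded to C7. C7 carries two methyl groups. O2 has its own methyl group, which goes along unchanged.

The product is `C[O:2][C:7](C)(C)[CH:6]=[C:4]=[O:8]`. Reading the two drawings against each other: C7-O2 forms and O2-C4 breaks. C7-C6 drops to a single bond, and C6-C4 rises to a double bond. C4 ends up with two neighbours only, C6 and O8. The atoms O2, C4, C6 and C7 make up a ring of four atoms in the transition state.

What would one say from the drawings alone? The forecaster reasoned that a migration of oxygen through a four-membered ring should be costly. It reasoned that the two methyl groups on C7 could take up some positive character there, and it thought this would help only slightly. The forecaster judged the product to be poorer in stabilization than the conjugated ester, so it expected an energy cost overall. The forecaster inferred that the transition state should therefore look like the product. The forecaster argued that both carbon-oxygen bonds are coupled through the same ring, so it expected them to change together. It also expected a path in a single stage, with no intermediate on the way.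

Now along the path. Two conventions to fix: what follows is electronic energy at B3LYP-D3(BJ)/def2-SVP in the gas phase wherever nothing else is named, with each barrier counted from the minimum at the reactant end of the path. Also, the bond orders are of Wiberg's kind, in the IAO basis.

The thing to watch is the position of O2 between its old partner C4 and its new partner C7. At the top of the profile: 47% into the stretch of the path in which the bonds change, the electronic energy at B3LYP-D3(BJ)/def2-SVP in the gas phase stands at 59.5 kcal/mol above the minimum at the reactant end of the path; C7-O2 is 1.88 Å long (bond order 0.45), O2-C4 is 1.61 Å long (0.64). The calculation gives a barrier of 59.5 kcal/mol in electronic energy above the minimum at the reactant end of the path at B3LYP-D3(BJ)/def2-SVP in the gas phase. A single point on the same geometry gives a barrier of 59.7 kcal/mol in electronic energy above the minimum at the reactant end of the path at ωB97M-V/def2-TZVP//B3LYP-D3(BJ)/def2-SVP in the gas phase. On the height: the blind forecast of 50.0 kcal/mol for the barrier in electronic energy above the minimum at the reactant end of the path at B3LYP-D3(BJ)/def2-SVP in the gas phase came out 9.5 kcal/mol too low.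

Where does this top lie with respect to the bond changes? On the position: the blind forecast that the transition state would be late does not hold: judged by how far the bond changes have come, the transition state is central.

Do the two carbon-oxygen bonds go together or one after the other? On the sequence: the forecast that the two bonds would change together along the path is left without a verdict here.

Next, look at the product end, where O2 should be checked against both carbons again, along with the energy that remains. The calculation gives this situation: 98% into the stretch of the path in which the bonds change, the electronic energy at B3LYP-D3(BJ)/def2-SVP in the gas phase stands at 36.7 kcal/mol above the minimum at the reactant end of the path; C7-O2 is 1.46 Å long (bond order 0.89), O2-C4 is 2.22 Å long (0.08).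

Last question: is there any stop between these two points? On the shape of the path: the blind forecast that the path would run in one stage holds: along the path the bonds change in one stage.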